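`C/[N:7]=[N+:3](\C)[N-:1]C(=O)C(F)(F)F.CS[C:8]#[CH:2]>>CS[C:8]1=[CH:2][N:7](C)[N:3](C)[N:1]1C(=O)C(F)(F)F`

`CC[N-:1]/[N+:3](C)=[N:7]/C.CS[C:8]#[CH:2]>>CC[N:1]1[N:3](C)[N:7](C)[CH:2]=[C:8]1SC`

The pair shown is made of two reactions of a single class: from left to right as drawn, a 1,3-dipolar cycloaddition of an azimine to an alkyne each time.

Both reactions share their alkyne and the frame of their azimine. The alkyne carries a methylthio group on C8 and a hydrogen on C2; the azimine is a chain of three nitrogen atoms, N7, N3 and N1, with a methyl group on N7 and another on N3. In the trifluoroacetyl member and in the ethyl member alike, these two molecules stand on the left-hand side, and one molecule stands on the right-hand side: a five-membered ring of C8, C2, N7, N3 and N1. Two bonds form, N7-C2 and N1-C8. N7-N3 drops to a single bond. C2-C8, a triple bond on the left, is a double bond on the right. No pair of atoms bonded on the left is separated on the right. The positive formal charge on N3 and the negative one on N1 appear on the left-hand side alone.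

The one group that is changed stands on N1. The trifluoroacetyl member has there a trifluoroacetyl group, bound through its carbonyl carbon; the ethyl member has an ethyl group, bound through its methylene carbon. On the left-hand side this group sits on the negatively charged end of the chain, and on the right-hand side on the ring nitrogen between N3 and C8. Each side thus has it directly on an atom whose bonds change.

For both members the reaction energy is taken between the separate, relaxed molecules of the two sides, right-hand side less left-hand side; reactants and products keep their gas-phase structures, and the solvent model is applied to these in a single-point calculation; only the medium changes; the reaction energies stay electronic and at B3LYP-D3(BJ)/def2-SVP; lower means further towards the negative; at 1.0 kcal/mol or less apart, two reaction energies are too close to call. In the gas phase, -64.6 kcal/mol is computed as the reaction energy of the trifluoroacetyl member, -57.5 kcal/mol as that of the ethyl member; the two differ by 7.1 kcal/mol, with the trifluoroacetyl member the lower. The reaction energies in a conductor-like polarizable continuum model of acetonitrile are -55.1 kcal/mol (the trifluoroacetyl member) and -51.6 kcal/mol (the ethyl member); the difference comes to 3.5 kcal/mol, and the lower value belongs to the trifluoroacetyl member. The ethyl member's reaction energy less the trifluoroacetyl member's equals the energy of an exchange on paper, in which the ethyl member's reaction runs forwards and the trifluoroacetyl member's backwards. The step from the gas phase to the conductor-like model of acetonitrile changes the reaction energy of the trifluoroacetyl member by +9.5 kcal/mol and that of the ethyl member by +5.9 kcal/mol; the difference between the two changes by 3.6 kcal/mol, from +7.1 kcal/mol to +3.5 kcal/mol. Within the class (570 counted pairs from 377 reactions), a reaction energy shifts by 6.7 kcal/mol in the median, a difference by 1.4 kcal/mol (sizes only); eight in ten differences change by 3.1 kcal/mol at most; a lower member can be named in the gas phase in 447 pairs: in the conductor-like model of acetonitrile the same member is lower in 399, the other in 4, and the call is too close in 44; this pair is part of that count. In the case of one more pair from this class, the difference in the gas phase serves as the estimate in the conductor-like model of acetonitrile, to within 3.1 kcal/mol eight times out of ten; the ranking is kept in 399 of 447 ranked pairs; single reaction energies are shifted at least twice as much, 6.7 kcal/mol against 1.4 kcal/mol in the median; the accuracy of the continuum model is not what these counts test. Held against that rule, this pair's difference changes by 3.6 kcal/mol, outside the rule's 3.1 kcal/mol; the trifluoroacetyl member stays the lower member, in the gas phase and in the conductor-like model of acetonitrile.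

How often such an estimate holds was counted on some computed cases of the class; for further cases it may hold less often.

On the same geometries the more reliable ωB97M-V/def2-TZVP gives gas-phase reaction energies of -60.6 kcal/mol for the trifluoroacetyl member and -56.4 kcal/mol for the ethyl member. In acetonitrile, by the same solvent shifts as above, they become -51.1 kcal/mol for the trifluoroacetyl member and -50.5 kcal/mol for the ethyl member, so there the two reaction energies are too close to rank.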